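Take a look at the drawing: `Fc1ccccc1/[CH:7]=[CH:9]\[CH2:6][SiH3:1]>>Fc1ccccc1[C@@H:7]([CH:9]=[CH2:6])[SiH3:1]`. What sits on the reacting atoms? C6 is a methylene carbon carrying the silyl group, whose silicon is Si1. C7 is the other end of the double bond, and it carries a fluorophenyl ring; C9, between them, carries one hydrogen. The step drawn here, read from left to right, is a 1,3-silyl shift of an allylsilane.

What has to happen? Si1-C7 forms and Si1-C6 breaks. C6-C9 rises to a double bond and C9-C7 drops to a single bond. You now have two questions in front of you. Does silicon let go of C6 before it takes hold of C7, or do both happen at once? And where between reactant and product does the transition state lie?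

Take the lengths. You begin with Si1-C6 measuring 1.90 Å at the reactant end of the path, and you finish with Si1-C7 measuring 1.91 Å at the product end of the path. And in between? Si1-C7 at the transition state, 2.40 Å, and Si1-C6, 2.42 Å, are about the same.

For a second view, turn to the bond orders: the bond orders are of Wiberg's kind, in the IAO basis and the charges are IAO charges, at B3LYP-D3(BJ)/def2-SVP. How far has each bond come? Si1-C6 has covered 77% of the way to its product bond order at the transition state, while Si1-C7 has covered 22% of the way to its product bond order. And the sequence? Along the path Si1-C6 changes before Si1-C7. The carbon chain in the same structure has C6-C9 with a bond order of 1.30 at the transition state and C9-C7 with a bond order of 1.22. Where does that place the saddle point? The two forming and breaking bonds have made 49% of their change in bond order on average, and the transition state is central. Is there an intermediate on the way? The path runs in one stage.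

What charge does the migrating silicon carry? You start with a charge of 0.64 e on Si1 at the reactant end of the path, and the saddle point has a charge of 0.74 e on Si1 at the transition state.

How high is the climb? Unless something else is named, an energy here is an electronic energy at B3LYP-D3(BJ)/def2-TZVP on geometries from B3LYP-D3(BJ)/def2-SVP in the gas phase, and a barrier is counted from the reactant at its lowest located minimum. The calculation gives a 46.9 kcal/mol barrier in electronic energy above the reactant at its lowest located minimum at B3LYP-D3(BJ)/def2-TZVP//B3LYP-D3(BJ)/def2-SVP in the gas phase. And where does the step end? It ends with a reaction energy in electronic energy between the separate, relaxed molecules of the two sides at B3LYP-D3(BJ)/def2-TZVP//B3LYP-D3(BJ)/def2-SVP in the gas phase that comes to 4.4 kcal/mol.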